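`[H]/N=[CH:1]\[C:8](C)=[CH:3]\C`

The ring in which the bonds change has four atoms at the saddle point, C1, C8, C3 and H1, and it arises in the reaction `[H]/N=[CH:1]\[C:8](C)=[CH:3]\C>>C[CH2:3][C:8](C)=[C:1]=N`. The class of this step gathers steps that start from one molecule, drawn from a public data set and recomputed at one level, in each of which, as here, a carbon-hydrogen bond forms, a carbon-hydrogen bond breaks, a carbon-carbon single bond becomes a double bond and a carbon-carbon double bond becomes a single bond. The sorting looks at the changing bonds and at which of them share an atom, at nothing beyond in the molecule; the members hold up to 8 non-hydrogen atoms.

The reactant is an open chain of two double bonds joined through the single bond C8-C1. One of them is the imine double bond from C1 to a nitrogen that carries one hydrogen; the other is the carbon-carbon double bond C8-C3. C1 bears H1 and no other hydrogen. C8 stands between C1 and C3, and it bears a methyl group and no hydrogen. C3 bears one hydrogen and a methyl group. The C1-H1 bond breaks and C3-H1 forms. C8-C1 rises to a double bond, and C8-C3 drops to a single bond. The product is a ketenimine whose C1 bears no hydrogen and carries two double bonds, one to C8 and one to nitrogen; C3, with the former H1 as its second hydrogen and with its methyl group, is now the methylene of an ethyl group on C8.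

In this class one molecule passes through the saddle point; level, geometries and harmonic frequencies: B3LYP-D3(BJ)/def2-SVP, gas phase; both barriers count from the minimum at the reactant end of the path. At absolute zero the vibrations still hold energy, the zero-point energy; its change up to the saddle point corrects the electronic barrier. For this step the calculation gives 77.5 kcal/mol in electronic energy and 72.8 kcal/mol with zero-point energy: its correction is -4.7 kcal/mol. 194 of this class's steps give a median correction of -4.1 kcal/mol; their middle four fifths span -4.6 kcal/mol to -3.4 kcal/mol; the step told here lies under that range. A margin of 0.7 kcal/mol around the electronic barrier less 4.1 kcal/mol took in at least four in five of these steps: keep it for a further step. Here: 73.4 kcal/mol with the median correction, 72.8 kcal/mol by the calculation: 0.6 kcal/mol apart, inside the margin; the margin is the longer of that range's two sides from the median, so a step beyond the end nearer the median can still lie inside it.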